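Start with what sits around the reacting atoms. In `[H]/[N:5]=[O+:8]/[CH-:9]C`, N5 carries one hydrogen and a double bond to the positively charged O8. O8 is joined to C9, the negatively charged carbon, which carries a methyl group and one hydrogen. In `[H]/N=[CH:2]\C`, C2 carries a methyl group, the hydrogen H2 and a double bond to a nitrogen that has its own hydrogen. In the product `[H]/N=[C:2](\C)[NH:5][O:8][CH2:9]C`, C2 still holds its methyl group and its double bond to nitrogen, now with N5 in the place of H2. N5 is joined to O8, O8 to C9, and C9 bears the former H2 as well. Read from the drawings, two bonds form and one breaks: N5-C2 forms, C9-H2 forms, and C2-H2 breaks.

How high is the barrier for this step? And how much does that number depend on the level used?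

The saddle point and the minima on both sides were optimised at B3LYP-D3(BJ)/def2-SVP in the gas phase, and each other level here is a single point on those geometries. Throughout, energies are given in electronic energy at B3LYP-D3(BJ)/def2-SVP in the gas phase, unless something else is named, and a barrier is counted from the separated molecules. For the step as drawn, the calculation gives a barrier in electronic energy above the separated molecules at B3LYP-D3(BJ)/def2-SVP in the gas phase that comes to 13.7 kcal/mol.

What becomes of that number on these same structures when the level is changed? Take first the level that keeps the basis set of the geometries, where the calculation arrives at a barrier in electronic energy above the separated molecules at B3LYP/def2-SVP//B3LYP-D3(BJ)/def2-SVP in the gas phase that comes to 17.6 kcal/mol. In electronic energy in the gas phase, the change from B3LYP-D3(BJ)/def2-SVP to B3LYP/def2-SVP//B3LYP-D3(BJ)/def2-SVP raises the barrier, counted from the separated molecules, by 3.9 kcal/mol.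

Two further levels share one basis set, and it differs from the one used for the geometries. Each of them also has a functional of its own. The first of this pair brings a barrier in electronic energy above the separated molecules at M06-2X/def2-TZVP//B3LYP-D3(BJ)/def2-SVP in the gas phase that comes to 18.8 kcal/mol. In electronic energy in the gas phase, the change from B3LYP-D3(BJ)/def2-SVP to M06-2X/def2-TZVP//B3LYP-D3(BJ)/def2-SVP raises the barrier, counted from the separated molecules, by 5.1 kcal/mol.

The second of the pair, on the same structures again, comes out with a barrier in electronic energy above the separated molecules at ωB97M-V/def2-TZVP//B3LYP-D3(BJ)/def2-SVP in the gas phase that comes to 19.1 kcal/mol. In electronic energy in the gas phase, the change from B3LYP-D3(BJ)/def2-SVP to ωB97M-V/def2-TZVP//B3LYP-D3(BJ)/def2-SVP raises the barrier, counted from the separated molecules, by 5.5 kcal/mol.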